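The starting material `[H]/N=C(C#C)/C=[CH:8]\[C:5]([NH2:3])=O` is a primary amide. Its carbonyl carbon C5 carries the oxygen, the amino nitrogen N3 with the hydrogen H3, and the vinylic carbon C8. On the other side, C8 is part of a carbon-carbon double bond that is joined to an imine carbon, and that imine carbon also bears an ethynyl group. The products are `[NH:3]=[C:5]=O` and `[H]/N=C(\C#C)C=[CH2:8]`, in which C8 has become a terminal methylene carbon. To get there, C5-C8 breaks, N3-H3 breaks and C8-H3 forms. With labels the whole change is `[H]/N=C(C#C)/C=[CH:8]\[C:5](=O)[NH2:3]>>O=[C:5]=[NH:3].[H]/N=C(\C#C)C=[CH2:8]`. The reacting atoms H3, N3, C5 and C8 form a ring of four atoms at the transition state.

What would one make of this from the drawing alone? The forecaster reasoned that a hydrogen shift through so small a ring, coupled to the cleavage of a carbon-carbon bond, should be costly. It thought that the hydrogen would pass close to the breaking bond with poor overlap, and that the strong bond from nitrogen to hydrogen would give way reluctantly. The forecaster argued that the conjugated imine and the alkyne could take up whatever character develops at C8 as the amide carbon departs, which should ease the cost somewhat. From this the forecaster inferred that C5-C8 would stretch before N3-H3 gave up its hydrogen. The forecaster pictured a single saddle point in a central position, and it expected a second phase behind it in which the hydrogen would finish its move, so that the path would run in two stages.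

Now to the computed path, followed from the amide end. Two conventions are needed: energies are given in electronic energy at B3LYP-D3(BJ)/def2-SVP in the gas phase, unless something else is named, and a barrier is counted from the minimum at the reactant end of the path, and the bond orders are of Wiberg's kind, in the IAO basis.

The place to look at the start is the small ring itself, that is, where H3 stands relative to N3 and C8 and how long the link from C5 to C8 is. The calculation finds that 2% into the stretch of the path in which the bonds change, the electronic energy at B3LYP-D3(BJ)/def2-SVP in the gas phase stands at 20.9 kcal/mol above the minimum at the reactant end of the path; C8-H3 is 2.01 Å long (bond order 0.02), N3-H3 is 1.02 Å long (0.87), C5-C8 is 1.66 Å long (0.86).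

The next thing to watch is the hydrogen between its two partners, with an eye on the carbon-carbon link beside it. At the top of the profile, 34% into that stretch the energy stands at 73.0 kcal/mol; C8-H3 is 1.26 Å long (bond order 0.51), N3-H3 is 1.48 Å long (0.28), C5-C8 is 1.74 Å long (0.60). On the location of that saddle point, the blind forecast that the transition state would be central holds: judged by how far the bond changes have come, the transition state is central.

Which bond goes before which? The forecast that C5-C8 would change before N3-H3 along the path meets numbers that point both ways: the early lengths lean for it, with C5-C8 already stretched, but the bond orders at the top of the profile lean against it and put N3-H3 ahead, and neither bond leads by enough on every measure for a firm call. What can be placed beside this is a statement on the saddle point alone: N3-H3 is further along than C5-C8 at the transition state.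

How many phases does the path have? Regarding its shape, the blind forecast that the path would run in two stages does not hold: the path runs in one stage.

That leaves the height of the climb. The path's own level yields a barrier in electronic energy above the minimum at the reactant end of the path at B3LYP-D3(BJ)/def2-SVP in the gas phase that comes to 73.0 kcal/mol. A single-point energy on the same geometries gives a barrier in electronic energy above the minimum at the reactant end of the path at ωB97M-V/def2-TZVP//B3LYP-D3(BJ)/def2-SVP in the gas phase that comes to 78.8 kcal/mol. For the height, the blind forecast of 62.0 kcal/mol for the barrier in electronic energy above the minimum at the reactant end of the path at B3LYP-D3(BJ)/def2-SVP in the gas phase came out 11.0 kcal/mol too low.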